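`FC(F)(F)[C:8]([CH:5]=[CH2:2])=[O:9].C1C[CH:3]=[CH:6]O1`

On seeing the two structures, the forecaster thought of a cycloaddition in which the vinyl ketone would serve as a four-atom unit and the ring alkene as the two-atom unit. The forecaster reasoned that the trifluoromethyl group and the carbonyl group should leave the four-atom unit short of electrons. It reasoned that the ring oxygen should enrich the alkene, with C3 expected to be the attacking end. Electron flow was expected to start from C3 toward C2. The carbon-oxygen bond was expected to close afterwards, since C6 would carry the positive character that builds up and O9 would be the negative end. The forecaster concluded that the carbon-carbon contact should already be short at the saddle point, while the carbon-oxygen contact should still be long. The forecaster argued that the polarised pairing would make the attack easy, so that the barrier should stay within easy reach. The forecaster judged that the geometry would look like the reactants, and that the transition state should therefore come early.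

The drawn structures fix the framework. In the naming used below, partner A is `[CH2:2]=[CH:5][C:8](=[O:9])C(F)(F)F`, which bears C2, C5, C8 and O9, and partner B is `[CH:3]1=[CH:6]OCC1`, which bears C3 and C6. The whole change reads `FC(F)(F)[C:8]([CH:5]=[CH2:2])=[O:9].C1C[CH:3]=[CH:6]O1>>FC(F)(F)[C:8]1=[CH:5][CH2:2][C@@H:3]2CCO[C@@H:6]2[O:9]1`. Two bonds form, C2-C3 and O9-C6, and the product `FC(F)(F)C1=CC[C@@H]2CCO[C@@H]2O1` carries a new six-membered ring fused to the five-membered ring that partner B brings along. The reacting atoms form a ring of six atoms at the transition state, and the arrangement treated is the exo one.

The geometry of the saddle point comes next. The optimised structure has a C2-C3 distance of 2.08 Å at the transition state, against a C2-C3 distance of 1.54 Å at the product end of the path. On this carbon-carbon contact, the blind forecast of 2.05 Å for C2-C3 at the transition state came out 0.03 Å too short, which counts as a hit. The other contact is found with an O9-C6 distance of 2.41 Å, and the path ends with an O9-C6 distance of 1.45 Å at the product end of the path. The blind forecast of 2.70 Å for O9-C6 at the transition state came out 0.29 Å too long. The saddle point is characterised by a single imaginary frequency of 356i cm-1, and within that motion C2-C3 makes up 82% of the stretching of the two forming bonds in the imaginary mode.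

How far the bonding has come is a separate question from the distances. A word on terms: by bond order is meant the Wiberg bond order in the IAO basis, by charge the IAO charge, at B3LYP-D3(BJ)/def2-SVP. In these terms, the bond order of C2-C3 at the transition state, 0.44, is larger than that of O9-C6, 0.15. Expressed as progress, C2-C3 has made 44% of its change in bond order at the transition state, and O9-C6 has made 17% of its change in bond order. The flow of electrons between the molecules can be read in the same analysis, where partner A has taken up 0.29 e of charge at the transition state. The frontier orbitals give the matching comparison: the gap from the HOMO of partner B to the LUMO of partner A at B3LYP-D3(BJ)/def2-SVP, 3.1 eV, is smaller than the gap from the HOMO of partner A to the LUMO of partner B at B3LYP-D3(BJ)/def2-SVP, 8.7 eV. For both new bonds at once, the two forming bonds have made 30% of their change in bond order on average at the transition state. Regarding the position along the path, the blind forecast that the transition state would be early holds: the transition state is early.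

The energy is the remaining item. As a convention, unless something else is named, an energy here is a free energy (harmonic, 1 atm) at PBE0-D3(BJ)/def2-TZVP on geometries from B3LYP-D3(BJ)/def2-SVP in the gas phase, and a barrier is counted from the complex of the two partners. Bringing the molecules into their shapes at the saddle point has a price, and the electronic distortion energy of partner A at B3LYP-D3(BJ)/def2-SVP in the gas phase, 14.7 kcal/mol, is larger than that of partner B, 6.8 kcal/mol. Against this stands an electronic interaction energy of -15.0 kcal/mol between the two distorted partners at the transition state at B3LYP-D3(BJ)/def2-SVP in the gas phase. The product end of the path lies at a -26.4 kcal/mol reaction energy in free energy (harmonic, 1 atm) between the minima at the two ends of the path at PBE0-D3(BJ)/def2-TZVP//B3LYP-D3(BJ)/def2-SVP in the gas phase. The climb itself is obtained as a barrier in free energy (harmonic, 1 atm) above the complex of the two partners at PBE0-D3(BJ)/def2-TZVP//B3LYP-D3(BJ)/def2-SVP in the gas phase that comes to 15.9 kcal/mol. Set against that value, the blind forecast of 19.0 kcal/mol for the barrier in free energy (harmonic, 1 atm) above the complex of the two partners at PBE0-D3(BJ)/def2-TZVP//B3LYP-D3(BJ)/def2-SVP in the gas phase came out 3.1 kcal/mol too high.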